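Notes to self on one step, `C[C@@H]1C[C@@H]1O[CH2:5][CH3:7]>>C[C@@H]1C[C@@H]1O[CH:5]=[CH2:7].[H][H]`. The reactant `[CH3:7][CH2:5]O[C@H]1C[C@H]1C` is an ethyl ether. C5 carries the ether oxygen, H5 and the methyl carbon C7; C7 carries H7. On the other side of the oxygen sits a three-membered carbon ring with a methyl group on it. None of the ring atoms is among the reacting atoms.

What has to happen, read from the drawing: C5-H5 breaks, C7-H7 breaks, and H7-H5 forms. C7-C5 rises to a double bond, which gives `[CH2:7]=[CH:5]O[C@H]1C[C@H]1C` beside `[H][H]`. The reacting atoms C5, H5, H7 and C7 make up a ring of four atoms at the transition state.

Now the blind forecast, made from the structures alone. The forecaster reasoned that two strong bonds from carbon to hydrogen would have to be given up while the bond between the two hydrogens offered little in return. It expected the four-membered arrangement to be costly for that reason. The forecaster argued that the oxygen lone pair could donate toward C5 and should take something off the barrier. It pictured H5 as leaving like a hydride and H7 as leaving like a proton. The forecaster thought the oxygen would weaken and polarise C5-H5 in particular, so it expected C5-H5 to be the more stretched and the more changed of the two breaking bonds.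

Geometry at the saddle point comes next. For reference, the calculation gives C7-H7 measuring 1.10 Å in the reactant as the data set optimised it and C5-H5 measuring 1.11 Å. At the transition state it gives H7-H5 at 1.26 Å and C7-H7 at 1.45 Å and C5-H5 at 1.76 Å at the transition state. The hydrogen molecule itself has H7-H5 measuring 0.75 Å in the products as the data set optimised them together. On the length at the methyl carbon: the blind forecast of 1.40 Å for C7-H7 at the transition state came out 0.05 Å too short, which counts as a hit. On the length at the carbon next to oxygen: the forecast of 1.55 Å for C5-H5 came out 0.21 Å too short.

How far has each bond come? A word on definitions before that: the charges are IAO charges and the bond orders are of Wiberg's kind, in the IAO basis, at B3LYP-D3(BJ)/def2-SVP on the data set's geometries. The calculation has C7-H7 has made 70% of its change in bond order at the transition state, and C5-H5 has made 72% of its change in bond order. For the new bond, H7-H5 has made 18% of its change in bond order. The bond between the two carbons is found as C7-C5 with a bond order of 1.15. On which breaking bond is further along: the blind forecast that C5-H5 would be further along than C7-H7 at the transition state does not hold: C5-H5 and C7-H7 are about equally far along at the transition state. Note for later that length and bond order are two separate readings here: C7-H7 at the transition state, 1.45 Å, is shorter than C5-H5, 1.76 Å, while the bond order of C7-H7 at the transition state, 0.29, and that of C5-H5, 0.26, are about the same. As for where the transition state stands between the two sides, the saddle point is central.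

What about the hydride and proton picture? The charges speak to that. In the reactant the calculation puts 0.11 e on H5 in the reactant as the data set optimised it and 0.14 e on H7. At the transition state it puts -0.30 e on H5 at the transition state and 0.27 e on H7. The two carbons there carry 0.17 e on C5 and -0.51 e on C7. The mode at the saddle point has a single imaginary frequency of 2082i cm-1.

Only now the energies. The convention: barriers are counted from the reactant as the data set optimised it; unless something else is named they are given in electronic energy, in the gas phase, at B97-D3/def2-mSVP. The energies at B97-D3/def2-mSVP are those of the data set of Grambow, Pattanaik and Green; the set checked that the motion of the imaginary mode fits the bonds that change and reports no path followed down from the saddle point; bond orders, charges and any energy named at B3LYP-D3(BJ)/def2-SVP are ours, on the data set's geometries. The calculation gives a 109.5 kcal/mol barrier in electronic energy at B97-D3/def2-mSVP in the gas phase (above the reactant as the data set optimised it). On the height of the barrier: the blind forecast of 88.0 kcal/mol for the barrier in electronic energy at B97-D3/def2-mSVP in the gas phase (above the reactant as the data set optimised it) came out 21.5 kcal/mol too low. Comparing the two sides, the calculation gives a reaction energy of 31.5 kcal/mol in electronic energy at B97-D3/def2-mSVP in the gas phase (between the two sides as the data set optimised them). For the way back, adding the hydrogen molecule to the vinyl ether, it gives a reverse barrier of 78.0 kcal/mol in electronic energy at B97-D3/def2-mSVP in the gas phase (above the products as the data set optimised them together, as one complex).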